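`C=[C:4](N)[N:8](N)[C:5](O)=[O:2]`

The ring in which the bonds change at the saddle point has four atoms, C4, N8, C5 and O2, and the labels in `C=[C:4](N)[N:8](N)[C:5](O)=[O:2]>>C=[C:4](N)[O:2]/[C:5](O)=[N:8]/N` mark them. What changes in this step is this: a carbon-oxygen bond forms, a carbon-nitrogen bond breaks, a carbon-nitrogen single bond becomes a double bond and a carbon-oxygen double bond becomes a single bond; the class of this step holds steps that start from one molecule, taken from two public data sets and computed anew, that share one pattern of such changes with it. The class takes in which changing bonds share an atom and leaves out all else in a structure; in size the members go up to 10 non-hydrogen atoms.

The reactant is a carbamic acid whose nitrogen, N8, carries two substituents. One is an amino group, which joins N8 to a second nitrogen. The other is a vinyl unit bound through C4, and C4 also bears an amino group of its own and a double bond to a terminal methylene carbon. C5 is the acid carbon, with a hydroxyl group, a single bond to N8 and a double bond to O2. O2 is the carbonyl oxygen, bound to C5 alone, and it stands three bonds from C4 by way of C5 and N8. Both sides are neutral as drawn, and they hold the same atoms, which makes the step an isomerisation of one molecule. In this step C4-O2 forms and N8-C4 breaks. N8-C5 rises to a double bond and C5-O2 drops to a single bond. In the product O2 bridges C4 and C5, C4 is bound to oxygen where it was bound to nitrogen, and C5 bears its hydroxyl group beside the new double bond to N8.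

One level throughout, B3LYP-D3(BJ)/def2-SVP, geometries and harmonic frequencies included; 298.15 K, an ideal gas at 1 atm; in this class one molecule passes through the saddle point; each barrier is taken from the minimum at the reactant end of the path. Three terms lead from the electronic barrier to the free energy of activation: zero-point energy, thermal enthalpy, and minus the temperature times the entropy, each as a change. This step has an electronic barrier of 67.4 kcal/mol; in free energy it stands at 64.1 kcal/mol: a correction of -3.3 kcal/mol. A lone molecule gives up neither its translation nor much of its rotation on the way up, so the entropy term stays small: -0.5 kcal/mol. 111 steps of the class are counted: their median correction is -2.3 kcal/mol, and four of five run from -3.1 kcal/mol to -1.1 kcal/mol; this step's correction lies under that range. A margin of 1.2 kcal/mol around the electronic barrier less 2.3 kcal/mol took in at least four in five of these steps: keep it for a further step. Here: 65.1 kcal/mol with the median correction, 64.1 kcal/mol by the calculation: 1.0 kcal/mol apart, inside the margin; the margin is the longer of that range's two sides from the median, so a step beyond the end nearer the median can still lie inside it.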